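I start from the drawing: `Br[C:1]#[N+:7][O-:4].CO/[CH:6]=[CH:3]/C>>CO[C@H:6]1[C:1](Br)=[N:7][O:4][C@@H:3]1C`. On the left, C1 carries a bromine and is bonded to N7, which carries O4. In the other molecule, C6 carries a methoxy group and C3 a methyl group, and these two carbons share a double bond. On the right, C1 keeps its bromine, C6 its methoxy group and C3 its methyl group. So C1-C6 forms and O4-C3 forms. C6-C3 drops to a single bond. C1-N7 is drawn triple on the left and double on the right.

The step drawn here, read from left to right, is a 1,3-dipolar cycloaddition of a nitrile oxide to an alkene.

I commit to these atoms. At the saddle point, C1, C6, C3, O4 and N7 form a ring of five atoms. The saddle point and the minima on both sides were optimised at B3LYP-D3(BJ)/def2-SVP, in gas phase. Every other level here is a single point on those geometries. Two questions are open. How high is the barrier at the geometry's own level? How far does the number shift at each other level?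

I fix the convention now: here the level is B3LYP-D3(BJ)/def2-SVP in the gas phase, energies are told in electronic energy and a barrier is measured from the separated molecules, save where something else is named.

I take the geometry's own level first. The calculation gives a barrier of 7.8 kcal/mol at B3LYP-D3(BJ)/def2-SVP in the gas phase, in electronic energy, above the separated molecules. For the whole step I write down a -47.3 kcal/mol reaction energy at B3LYP-D3(BJ)/def2-SVP in the gas phase, in electronic energy, between the separate, relaxed molecules of the two sides.

Next comes B3LYP/def2-SVP. The climb here comes out as a barrier of 15.0 kcal/mol at B3LYP/def2-SVP//B3LYP-D3(BJ)/def2-SVP in the gas phase, in electronic energy, above the separated molecules. Beside it I note a -40.1 kcal/mol reaction energy at B3LYP/def2-SVP//B3LYP-D3(BJ)/def2-SVP in the gas phase, in electronic energy, between the separate, relaxed molecules of the two sides. Set against B3LYP-D3(BJ)/def2-SVP, B3LYP/def2-SVP//B3LYP-D3(BJ)/def2-SVP raises the barrier, counted from the separated molecules, by 7.2 kcal/mol; both barriers are in electronic energy in the gas phase.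

I move on to M06-2X/6-31G(d). This single point yields a barrier of 11.5 kcal/mol at M06-2X/6-31G(d)//B3LYP-D3(BJ)/def2-SVP in the gas phase, in electronic energy, above the separated molecules. The two ends of the step are separated by a -59.7 kcal/mol reaction energy at M06-2X/6-31G(d)//B3LYP-D3(BJ)/def2-SVP in the gas phase, in electronic energy, between the separate, relaxed molecules of the two sides. Set against B3LYP-D3(BJ)/def2-SVP, M06-2X/6-31G(d)//B3LYP-D3(BJ)/def2-SVP raises the barrier, counted from the separated molecules, by 3.7 kcal/mol; both barriers are in electronic energy in the gas phase.

Now PBE0-D3(BJ)/def2-SVP. I read off a barrier of 9.0 kcal/mol at PBE0-D3(BJ)/def2-SVP//B3LYP-D3(BJ)/def2-SVP in the gas phase, in electronic energy, above the separated molecules. The step as a whole comes with a -53.0 kcal/mol reaction energy at PBE0-D3(BJ)/def2-SVP//B3LYP-D3(BJ)/def2-SVP in the gas phase, in electronic energy, between the separate, relaxed molecules of the two sides. Set against B3LYP-D3(BJ)/def2-SVP, PBE0-D3(BJ)/def2-SVP//B3LYP-D3(BJ)/def2-SVP raises the barrier, counted from the separated molecules, by 1.2 kcal/mol; both barriers are in electronic energy in the gas phase.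

One basis set remains, with that same name in front: PBE0-D3(BJ)/def2-TZVP. The computed climb is a barrier of 10.3 kcal/mol at PBE0-D3(BJ)/def2-TZVP//B3LYP-D3(BJ)/def2-SVP in the gas phase, in electronic energy, above the separated molecules. I close the ledger for the step with a -51.8 kcal/mol reaction energy at PBE0-D3(BJ)/def2-TZVP//B3LYP-D3(BJ)/def2-SVP in the gas phase, in electronic energy, between the separate, relaxed molecules of the two sides. Set against B3LYP-D3(BJ)/def2-SVP, PBE0-D3(BJ)/def2-TZVP//B3LYP-D3(BJ)/def2-SVP raises the barrier, counted from the separated molecules, by 2.5 kcal/mol; both barriers are in electronic energy in the gas phase.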